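Start with the groups at the reacting atoms, as drawn in `N#C[C:9]([CH:1]=[CH2:2])=[CH2:6].C[C:4](c1ccccc1)=[S:8]>>C[C@@:4]1(c2ccccc2)[CH2:6][C:9](C#N)=[CH:1][CH2:2][S:8]1`. The step drawn here, read from left to right, is a hetero-Diels-Alder reaction of a diene with a thiocarbonyl compound. What do you see on the left? You see the diene `[CH2:2]=[CH:1][C:9](=[CH2:6])C#N`, a chain of four carbons running C6, C9, C1, C2, with its double bonds at C6-C9 and C1-C2. The cyano group sits on C9, an inner carbon of that chain, and its neighbour C1 carries one hydrogen. C6 and C2 are the two methylene ends. And the partner? It is the thiocarbonyl compound `C[C:4](=[S:8])c1ccccc1`, in which C4 carries a methyl group and a phenyl group and is joined to S8 by a double bond.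

Now look at the right-hand side, `C[C@@:4]1(c2ccccc2)[CH2:6][C:9](C#N)=[CH:1][CH2:2][S:8]1`. What kind of molecule is that? It is a ring of six atoms, read in order C4, C6, C9, C1, C2, S8, with sulfur as its one heteroatom. What is new there? Two bonds form: the new bond C6-C4 joins one methylene end to carbon, and the new bond C2-S8 joins the other methylene end to sulfur. And what is gone? No bond breaks, but three double bonds of the left side are gone: C6-C9 drops to a single bond, C1-C2 drops to a single bond, and C4-S8 drops to a single bond. C9-C1 rises to a double bond, and you now find the cyano group on that ring double bond. C4 holds four different groups in the product, and the drawing gives it a definite configuration.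

The comparison is of electronic energies in the gas phase; by reaction energy is meant the difference between the separate, relaxed molecules of the two sides; one set of geometries, optimised at B3LYP-D3(BJ)/def2-SVP, serves both levels. For this step the calculation gives a reaction energy of -37.0 kcal/mol at B3LYP-D3(BJ)/def2-SVP and of -31.8 kcal/mol at B3LYP-D3(BJ)/def2-TZVP; that is a shift of +5.2 kcal/mol. Within the class, over 160 counted steps, shifts run from +4.4 kcal/mol to +6.3 kcal/mol in eight cases of ten, with a median of +5.4 kcal/mol; this step is among those counted and lies inside that span. Given a further step of the class, the reaction energy at B3LYP-D3(BJ)/def2-TZVP is estimated as the one at B3LYP-D3(BJ)/def2-SVP plus 5.4 kcal/mol, usually to within 1.0 kcal/mol (how far that span reaches from its median); such a margin covers the move from one level to the other and says nothing of the error left at the second. Applied to this step, the rule turns -37.0 kcal/mol into -31.6 kcal/mol (plus 5.4 kcal/mol); the calculation at B3LYP-D3(BJ)/def2-TZVP has -31.8 kcal/mol, a gap of 0.2 kcal/mol, inside the margin; if the 5.4 kcal/mol is left out, the gap comes to 5.2 kcal/mol.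

How often such an estimate holds was counted on some computed cases of the class; for further cases it may hold less often.

B3LYP-D3(BJ)/def2-TZVP puts this step's reaction energy too high: on the same geometries ωB97M-V/def2-TZVP gives -40.5 kcal/mol.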